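Question: what happens, bond by bond and in energy, along the path of the reaction `C[CH:3]=[N+:8]=[N-:1].c1cc(C[C:7]#[CH:6])co1>>C[C@@H:3]1[N:8]=[N:1][CH:6]=[C:7]1Cc1ccoc1`?

Answer: the bonds to be made are C3-C7 and N1-C6, and no atom pair loses its bond altogether. C3 is the diazo carbon of `C[CH:3]=[N+:8]=[N-:1]`. It bears a methyl group and one hydrogen and is joined to N8, which carries the formal positive charge, and the terminal N1 carries the formal negative charge. C6 is the terminal alkyne carbon of `[CH:6]#[C:7]Cc1ccoc1` and bears one hydrogen. C7 is the inner alkyne carbon, and it bears the methylene group that links it to the oxygen-containing ring. The new bonds join the ends of the chain C3, N8, N1 to C7 and C6.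

In the drawn product, C3-N8 drops to a single bond, and C7-C6, triple in the alkyne, stands as a double bond. The formal charges on N8 and N1 are gone. C3 keeps its methyl group and its hydrogen, C7 its methylene group and C6 its hydrogen. The drawn product has a second five-membered ring, with two neighbouring nitrogens in it.

As drawn, from left to right, this step is a 1,3-dipolar cycloaddition of a diazo compound to an alkyne.

For the energies that come now, unless something else is named, barriers are counted from the complex of the two partners and given in electronic energy, in the gas phase, at B3LYP-D3(BJ)/def2-SVP. Throughout, the charges are IAO charges and the bond orders are of Wiberg's kind, in the IAO basis. The atom pairs to watch are C3 with C7 and N1 with C6.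

3% of the way along the stretch of the path in which the bonds change, the electronic energy at B3LYP-D3(BJ)/def2-SVP in the gas phase lies 8.8 kcal/mol above the complex of the two partners; C3-C7 measures 2.63 Å (bond order 0.07), N1-C6 measures 2.59 Å (0.06).

Where does the transition state lie? 31% of the stretch of the path in which the bonds change lies before the transition state.

How high does it stand? The calculation assigns it a 16.1 kcal/mol barrier at B3LYP-D3(BJ)/def2-SVP in the gas phase, in electronic energy, above the complex of the two partners. Right beside that figure stands an 18.2 kcal/mol barrier at ωB97M-V/def2-TZVP//B3LYP-D3(BJ)/def2-SVP in the gas phase, in electronic energy, above the complex of the two partners.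

How far have the two forming bonds come there? The two forming bonds have made 26% of their change in bond order at the transition state, on average: by that measure (under 40% early, over 60% late) it is early; where it lies on the way, in per cent of the stretch, is another measure. The path runs in one stage.

Now the pairs C3-C7 and N1-C6 once again.

77% of the way along the stretch of the path in which the bonds change, the electronic energy at B3LYP-D3(BJ)/def2-SVP in the gas phase lies 21.0 kcal/mol below the complex of the two partners; C3-C7 measures 1.69 Å (bond order 0.89), N1-C6 measures 1.87 Å (0.80). The point at 77% of that stretch is not the path's end: its energy stands 30.9 kcal/mol above the minimum at the product end of the path. For the whole step the calculation finds a -51.9 kcal/mol reaction energy at B3LYP-D3(BJ)/def2-SVP in the gas phase, in electronic energy, between the minima at the two ends of the path.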